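All four paths start from the same two molecules: the diene `C[C:2]1=[CH:1]C[CH:5]=[CH:4]1` and its partner `O=C[C:7](F)=[CH2:3]`. The methyl group of the diene stands on C2, and the two ends of the diene are C1 and C5. In the second molecule C3 is a methylene end, while C7 carries the fluorine atom and the formyl group. On every path two new carbon-carbon bonds form, one at each end of the diene, and the reacting atoms make a ring of six atoms at the transition state, where the formyl group is s-cis to the C3-C7 double bond. C1-C2, C4-C5 and C3-C7 each drop to a single bond, and C2-C4 rises to a double bond.

The fork lies in which end meets which. On the two para paths, C1-C3 forms and C5-C7 forms. On the two meta paths, C1-C7 forms and C5-C3 forms. Each of these pairings then goes by one of two names, endo or exo. The exo para path leads to `CC1=C[C@@H]2C[C@H]1C[C@@]2(F)C=O` and the endo para path to `CC1=C[C@H]2C[C@@H]1C[C@@]2(F)C=O`; the endo meta path leads to `CC1=C[C@@H]2C[C@H]1[C@](F)(C=O)C2` and the exo meta path to `CC1=C[C@@H]2C[C@H]1[C@@](F)(C=O)C2`. What does it take to reach each transition state, and does one of the four stand apart from the others?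

Start with the bonds themselves. The bond orders are of Wiberg's kind, in the IAO basis and the charges are IAO charges, at B3LYP-D3(BJ)/def2-SVP. How far have the two new bonds come on each path? The two forming bonds have made 34% of their change in bond order on average at the transition state of the exo para path, and the two forming bonds have made 33% of their change in bond order on average at the transition state of the endo para path. For the meta pairing, the two forming bonds have made 35% of their change in bond order on average at the transition state of the endo meta path, and the two forming bonds have made 35% of their change in bond order on average at the transition state of the exo meta path.

How high is each barrier? Barriers are counted from the separated molecules; unless something else is named they are given in electronic energy, in the gas phase, at ωB97M-V/def2-TZVP//B3LYP-D3(BJ)/def2-SVP. The calculation gives an 11.1 kcal/mol barrier in electronic energy above the separated molecules at ωB97M-V/def2-TZVP//B3LYP-D3(BJ)/def2-SVP in the gas phase on the exo para path. Next comes an 11.7 kcal/mol barrier in electronic energy above the separated molecules at ωB97M-V/def2-TZVP//B3LYP-D3(BJ)/def2-SVP in the gas phase on the endo para path. The meta pairing shows a 12.4 kcal/mol barrier in electronic energy above the separated molecules at ωB97M-V/def2-TZVP//B3LYP-D3(BJ)/def2-SVP in the gas phase on the endo meta path. Beside it stands an 11.6 kcal/mol barrier in electronic energy above the separated molecules at ωB97M-V/def2-TZVP//B3LYP-D3(BJ)/def2-SVP in the gas phase on the exo meta path.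

Now the other three, each set against the exo para path. From the endo meta path to the exo para path the barrier in electronic energy above the separated molecules at ωB97M-V/def2-TZVP//B3LYP-D3(BJ)/def2-SVP in the gas phase goes down by 1.3 kcal/mol, from 12.4 kcal/mol to 11.1 kcal/mol. The barrier in electronic energy above the separated molecules at ωB97M-V/def2-TZVP//B3LYP-D3(BJ)/def2-SVP in the gas phase of the endo para path and that of the exo para path lie 0.6 kcal/mol apart, which counts as about the same. The barrier in electronic energy above the separated molecules at ωB97M-V/def2-TZVP//B3LYP-D3(BJ)/def2-SVP in the gas phase of the exo meta path and that of the exo para path lie 0.5 kcal/mol apart, which counts as about the same, and the exo para path and the exo meta path lie too close to name a winner.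

Where do the transition states lie along their paths? The transition state is early in all four paths. And the synchronicity at each of them? In rising order of the synchronicity at the transition state: the endo para path, 0.49, and the endo meta path, 0.52, and the exo para path, 0.54, about the same; the exo meta path, 0.60.

Which of the two new bonds has come further at each transition state? For the para pairing, at the transition state of the exo para path, C1-C3 is further along than C5-C7, and at the transition state of the endo para path, C5-C7 is less advanced than C1-C3. For the meta pairing, at the transition state of the endo meta path, C5-C3 is further along than C1-C7, and at the transition state of the exo meta path, C1-C7 is less advanced than C5-C3.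

The atoms of the second molecule come next. Which charges do C3 and C7 carry at each transition state? The calculation places C3 with a charge of -0.27 e at the transition state of the exo para path beside C7 with a charge of 0.20 e. Next stand C3 with a charge of -0.26 e at the transition state of the endo para path and C7 with a charge of 0.19 e. For the meta pairing the charges are C3 with a charge of -0.28 e at the transition state of the endo meta path and C7 with a charge of 0.21 e. The remaining pair is C3 with a charge of -0.28 e at the transition state of the exo meta path and C7 with a charge of 0.21 e.

What of the products? In rising order of the reaction energy in electronic energy between the separate, relaxed molecules of the two sides at ωB97M-V/def2-TZVP//B3LYP-D3(BJ)/def2-SVP in the gas phase: the exo meta path, -33.8 kcal/mol, and the exo para path, -33.6 kcal/mol, and the endo para path, -33.5 kcal/mol, and the endo meta path, -33.2 kcal/mol, about the same.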